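`C[C:9]1=[C:8](c2ncco2)[C@@H:2]2CC[C@H:1]1[C:5]2=[O:7]`

Which groups stand next to the reacting atoms? The ketone carbon C5, double-bonded to O7, spans C1 and C2 as a one-carbon bridge. C1 has C9 as its neighbour, and C9 carries a methyl group. C2 has C8 as its neighbour, and C8 carries an oxazole ring, joined through the ring carbon between its oxygen and its nitrogen. A double bond links C8 to C9, and a chain of two methylene groups links C1 to C2.

The step as drawn is `C[C:9]1=[C:8](c2ncco2)[C@@H:2]2CC[C@H:1]1[C:5]2=[O:7]>>C[C:9]1=[CH:1]CC[CH:2]=[C:8]1c1ncco1.[C-:5]#[O+:7]`.

As drawn, from left to right, this step is a cheletropic loss of carbon monoxide from a cyclic ketone to a diene.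

What stands on each side? The left side holds one molecule, a bicyclic ketone in which C1 and C2 each carry one hydrogen. The right side holds two: a six-membered ring with the methyl group and the oxazole ring on neighbouring carbons, and carbon monoxide, made up of C5 and O7, with a formal negative charge on C5 and a formal positive charge on O7.

Which bonds are gone? C1-C5 and C2-C5 break, and the product side has no new bond between atoms that were unconnected.

Which bonds change their drawn order? C2-C8 rises to a double bond, and C9-C1 rises to a double bond. C8-C9 drops to a single bond. C5-O7 is drawn as a triple bond in carbon monoxide.

All energies are electronic energies in the gas phase; each reaction energy is taken between the separate, relaxed molecules of the two sides; only the level of the energy changes: the geometries are those of B3LYP-D3(BJ)/def2-SVP.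

From B3LYP/def2-SVP to B3LYP-D3(BJ)/def2-SVP this step's reaction energy goes from 10.8 kcal/mol to 14.7 kcal/mol: the reaction energy shifts by +3.9 kcal/mol.

Among the 454 steps counted for this class, the median shift is +3.7 kcal/mol, with eight of ten between +2.7 kcal/mol and +4.2 kcal/mol; this step is among those counted and lies inside that span.

For a further step of this class, add 3.7 kcal/mol to its reaction energy at B3LYP/def2-SVP to estimate the one at B3LYP-D3(BJ)/def2-SVP, with a margin of 1.0 kcal/mol, as far as that span reaches from the median; it is the shift's spread that the margin measures: how near either level comes to the true value is another matter.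

This step by the rule: 10.8 kcal/mol plus 3.7 kcal/mol comes to 14.5 kcal/mol; the value computed at B3LYP-D3(BJ)/def2-SVP is 14.7 kcal/mol, 0.2 kcal/mol away, inside the margin.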